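The forecaster could see the drawn structures, the bonds that change, the level, the medium and the question asked; it could see no calculated number. The reaction as drawn is `C(c1cc(c2cccnc2[c:3]1[O-:7])[N+]([O-])=O)(=O)NCCCC.C[CH2:6][Br:8]>>CCCCNC(=O)c1[c:3]([O:7][CH2:6]C)c2c(cccn2)c(c1)[N+]([O-])=O.[Br-:8]`. In the substrate, O7 carries the negative charge and is bonded to ring carbon C3. In the bromoethane, C6 is the methylene carbon bonded to Br8. O7-C6 forms and C6-Br8 breaks. In kind, the step is an SN2 attack on an alkyl halide by an aryloxide.

The forecaster judged O7 a poor nucleophile for an oxygen anion. It reasoned that the nitro group, the fused pyridine ring and the neighbouring amide would draw charge out of the oxide. The forecaster thought that this withdrawal would stabilize the reactant anion and weaken the push of the oxygen. A strongly basic anion would give a transition state below the separated reactants in electronic energy. The forecaster expected this stabilized anion to give one above them. It thought that bringing two molecules together would cost further free energy. The forecaster concluded that these two costs would set the free energy barrier.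

For the geometry, the forecaster reasoned that a weak oxide donor and a comparatively stable bromide ion would give a displacement without a strong release of energy. It expected C6-Br8 to be clearly stretched at the saddle point. The forecaster also reasoned that the delocalized oxygen would have to come close to C6 before it could expel bromide.

Behind coordinates and energies stands OrbMol v2, a neural network potential. For the energies that come next, the zero is the isolated molecules, in gas-phase free energy (298 K and 1 atm, low modes after Grimme), except where stated. The overall step carries a reaction energy that comes to 21.1 kcal/mol between the isolated, relaxed molecules of the two sides. The displacement has a barrier that comes to 27.1 kcal/mol. The blind forecast of 22.0 kcal/mol for the barrier turned out 5.1 kcal/mol too low. The path started from a single starting conformer.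

The geometry of the saddle point comes next. The charges and the Wiberg bond orders are those of GFN2-xTB. The transition state carries a bond order of 0.39 for O7-C6 at the saddle point, a bond order of 0.41 for C6-Br8 and a bond order of 1.35 for C3-O7. On the two partners, the substrate has given up charge at the saddle point, and the bromoethane has taken up charge at the transition state.

Distances complete the picture. The calculation sets O7-C6 at 1.46 Å at the path's product end beside O7-C6 measuring 1.93 Å in the transition state. The guess of 2.00 Å for O7-C6 came out 0.07 Å too long. The breaking bond appears as C6-Br8 at 1.97 Å at the path's reactant end and C6-Br8 at 2.62 Å at the saddle point. The guess of 2.40 Å for C6-Br8 was 0.22 Å too short. The potential was fitted to ωB97M-V in def2-TZVPD.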